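`CC(=O)/[CH:8]=[N+:4](/C)[O-:1].CO/[CH:3]=[CH:6]/C#N`

Let us start with what sits on the reacting atoms. C8 carries an acetyl group and a double bond to N4, and N4 carries a methyl group and O1, with a positive charge on N4 and a negative one on O1. On the other molecule, C3 carries a methoxy group, C6 carries a cyano group, and a double bond joins the two carbons. Here is the step as drawn: `CC(=O)/[CH:8]=[N+:4](/C)[O-:1].CO/[CH:3]=[CH:6]/C#N>>CO[C@@H:3]1[C@@H:8](C(C)=O)[N:4](C)[O:1][C@H:6]1C#N`.

As drawn, from left to right, this step is a 1,3-dipolar cycloaddition of a nitrone to an alkene.

Two bonds must form, C8-C3 and O1-C6, and a five-membered ring closes through N4. C8-N4 drops to a single bond, and C3-C6 drops to a single bond as well. We follow the path through the exo transition state, with the acetyl carbonyl group s-trans to the C8-N4 double bond.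

The forecaster reasoned that the acetyl group and the push-pull alkene would narrow the frontier gap. The forecaster expected that narrower gap to ease the barrier. The forecaster expected a strongly exothermic step because two pi bonds would give way to two sigma bonds in the new ring. It reasoned, mistakenly, that conjugation in the acetyl and cyano groups would partly make up for what the two reactants would lose; both groups end up on saturated carbons, so their conjugation is part of that loss.

Now we need a reference for the energies: unless something else is named, barriers are counted from the separated molecules and given in electronic energy, in the gas phase, at ωB97M-V/def2-TZVP//B3LYP-D3(BJ)/def2-SVP. The calculation places the saddle point at a barrier that comes to 17.0 kcal/mol above the separated molecules, in electronic energy at ωB97M-V/def2-TZVP//B3LYP-D3(BJ)/def2-SVP in the gas phase. The blind forecast of 14.0 kcal/mol for the barrier in electronic energy above the separated molecules at ωB97M-V/def2-TZVP//B3LYP-D3(BJ)/def2-SVP in the gas phase was 3.0 kcal/mol too low.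

Let us walk through the kinds of energy on this one saddle point. Zero-point energy is the vibrational energy that a molecule keeps even at the bottom of its potential well. With that term included, we write a barrier that comes to 17.3 kcal/mol above the separated molecules, in electronic energy with zero-point energy at ωB97M-V/def2-TZVP//B3LYP-D3(BJ)/def2-SVP in the gas phase. Next comes a barrier that comes to 16.9 kcal/mol above the separated molecules, in enthalpy at ωB97M-V/def2-TZVP//B3LYP-D3(BJ)/def2-SVP in the gas phase. The next entry on our board is a barrier that comes to 30.4 kcal/mol above the separated molecules, in free energy (harmonic, 1 atm) at ωB97M-V/def2-TZVP//B3LYP-D3(BJ)/def2-SVP in the gas phase. Handling the low modes after Grimme gives a barrier that comes to 30.9 kcal/mol above the separated molecules, in free energy (low modes after Grimme, 1 atm) at ωB97M-V/def2-TZVP//B3LYP-D3(BJ)/def2-SVP in the gas phase. A change of standard state brings us to a barrier that comes to 28.5 kcal/mol above the separated molecules, in free energy (harmonic, 1 M) at ωB97M-V/def2-TZVP//B3LYP-D3(BJ)/def2-SVP in the gas phase. Grimme's low modes on that standard state give a barrier that comes to 29.0 kcal/mol above the separated molecules, in free energy (low modes after Grimme, 1 M) at ωB97M-V/def2-TZVP//B3LYP-D3(BJ)/def2-SVP in the gas phase.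

Where do we start the count? The other starting point gives a barrier that comes to 22.0 kcal/mol above the complex of the two partners, in electronic energy at ωB97M-V/def2-TZVP//B3LYP-D3(BJ)/def2-SVP in the gas phase. The same zero, with Grimme's low modes, gives a barrier that comes to 23.8 kcal/mol above the complex of the two partners, in free energy (low modes after Grimme, 1 M) at ωB97M-V/def2-TZVP//B3LYP-D3(BJ)/def2-SVP in the gas phase.

Where does the step lead? The two sides show a -22.9 kcal/mol reaction energy between the separate, relaxed molecules of the two sides, in electronic energy at ωB97M-V/def2-TZVP//B3LYP-D3(BJ)/def2-SVP in the gas phase. The blind forecast of -28.0 kcal/mol for the reaction energy in electronic energy between the separate, relaxed molecules of the two sides at ωB97M-V/def2-TZVP//B3LYP-D3(BJ)/def2-SVP in the gas phase was 5.1 kcal/mol too low. The path itself shows a -17.9 kcal/mol reaction energy between the minima at the two ends of the path, in electronic energy at ωB97M-V/def2-TZVP//B3LYP-D3(BJ)/def2-SVP in the gas phase.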